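What is the barrier of this step, and how does its value depend on the kind of energy and on the point from which it is counted?

In `c1ccc([CH:5]=[N+:6]=[N-:1])cc1.C[C:8]#[C:4]C=O>>C[C:8]1=[C:4](C=O)[C@@H:5](c2ccccc2)[N:6]=[N:1]1`, the diazo carbon C5 carries a phenyl group and N1 is the terminal nitrogen, while C4 of the alkyne carries the formyl group and C8 carries a methyl group. The step drawn here, read from left to right, is a 1,3-dipolar cycloaddition of a diazo compound to an alkyne. Two bonds form, C5-C4 and N1-C8, while C4-C8 drops to a double bond and C5-N6 drops to a single bond. At the transition state the reacting atoms form a ring of five atoms.

The forecaster reasoned that the formyl group would pull electron density out of the triple bond and would make C8 the natural electrophilic site. The forecaster expected the nucleophilic diazo carbon to attack the less electrophilic C4, and it judged this orientation electronically less natural. The forecaster reasoned that this orientation would raise the barrier, and it expected the electron-poor alkyne and the reactive dipole to keep the barrier in check. For the overall energy change, the forecaster expected the two new sigma bonds to outweigh the lost pi bonds of the alkyne and the dipole, and it thought the lost conjugation of the phenyl group on C5 would count against them.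

As a convention for what comes next, unless the sentence names something else, read every energy as electronic energy at ωB97M-V/def2-TZVP on geometries from B3LYP-D3(BJ)/def2-SVP in the gas phase and every barrier as measured from the separated molecules. The calculation gives a 12.0 kcal/mol barrier above the separated molecules, in electronic energy at ωB97M-V/def2-TZVP//B3LYP-D3(BJ)/def2-SVP in the gas phase. The blind forecast of 13.0 kcal/mol for the barrier in electronic energy above the separated molecules at ωB97M-V/def2-TZVP//B3LYP-D3(BJ)/def2-SVP in the gas phase proved 1.0 kcal/mol too high, which counts as a hit.

The kinds of energy now follow in turn. Zero-point energy brings a 13.2 kcal/mol barrier above the separated molecules, in electronic energy with zero-point energy at ωB97M-V/def2-TZVP//B3LYP-D3(BJ)/def2-SVP in the gas phase. Enthalpy gives a 12.6 kcal/mol barrier above the separated molecules, in enthalpy at ωB97M-V/def2-TZVP//B3LYP-D3(BJ)/def2-SVP in the gas phase. The harmonic treatment of free energy leads to a 26.4 kcal/mol barrier above the separated molecules, in free energy (harmonic, 1 atm) at ωB97M-V/def2-TZVP//B3LYP-D3(BJ)/def2-SVP in the gas phase. The treatment of low modes after Grimme yields a 26.8 kcal/mol barrier above the separated molecules, in free energy (low modes after Grimme, 1 atm) at ωB97M-V/def2-TZVP//B3LYP-D3(BJ)/def2-SVP in the gas phase.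

A standard state names the concentration at which every species of a free energy is taken to stand, and for dissolved species the usual choice is a mole in each litre. With the harmonic treatment, that choice gives a 24.5 kcal/mol barrier above the separated molecules, in free energy (harmonic, 1 M) at ωB97M-V/def2-TZVP//B3LYP-D3(BJ)/def2-SVP in the gas phase. With the low modes after Grimme, it gives a 24.9 kcal/mol barrier above the separated molecules, in free energy (low modes after Grimme, 1 M) at ωB97M-V/def2-TZVP//B3LYP-D3(BJ)/def2-SVP in the gas phase.

The count can also start from the complex that the two partners form. From that minimum, the calculation has a 17.2 kcal/mol barrier above the complex of the two partners, in electronic energy at ωB97M-V/def2-TZVP//B3LYP-D3(BJ)/def2-SVP in the gas phase. The free energy of the same count comes to a 19.7 kcal/mol barrier above the complex of the two partners, in free energy (low modes after Grimme, 1 atm) at ωB97M-V/def2-TZVP//B3LYP-D3(BJ)/def2-SVP in the gas phase. Counted from the complex of the two partners the barrier in electronic energy at B3LYP-D3(BJ)/def2-SVP in the gas phase is 8.6 kcal/mol higher than counted from the separated molecules. One caution: in a basis of this size each partner borrows the other's basis functions once the two are close, which lowers the complex and the transition state by a few kcal/mol against the separated molecules (basis-set superposition).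

The step leads on to the ring. The path has a reaction energy that comes to -50.2 kcal/mol between the minima at the two ends of the path, in electronic energy at ωB97M-V/def2-TZVP//B3LYP-D3(BJ)/def2-SVP in the gas phase. The same path shows a reaction energy that comes to -43.2 kcal/mol between the minima at the two ends of the path, in electronic energy at B3LYP-D3(BJ)/def2-SVP in the gas phase. The step has a reaction energy that comes to -55.5 kcal/mol between the separate, relaxed molecules of the two sides, in electronic energy at ωB97M-V/def2-TZVP//B3LYP-D3(BJ)/def2-SVP in the gas phase. The blind forecast of -48.0 kcal/mol for the reaction energy in electronic energy between the separate, relaxed molecules of the two sides at ωB97M-V/def2-TZVP//B3LYP-D3(BJ)/def2-SVP in the gas phase proved 7.5 kcal/mol too high.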